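The forecaster could see the structures, the bonds that change, the level, the medium and what was asked. No number of the calculation was in its view, neither a barrier nor a length. It worked from the drawn step alone, and that step runs `CC(C)/[CH:8]=[S+:6]/[O-:3].c1cncc([C:1]#[CH:9])c1>>CC(C)[C@H:8]1[S:6][O:3][CH:9]=[C:1]1c1cccnc1`.

The step drawn here, read from left to right, is a 1,3-dipolar cycloaddition of a sulfine (a thiocarbonyl oxide) to an alkyne. Partner A is `CC(C)/[CH:8]=[S+:6]/[O-:3]`, which bears O3, S6 and C8, and partner B is `[CH:9]#[C:1]c1cccnc1`, which bears C1 and C9.

Which atoms have to meet? In partner A, S6 stands between C8 and O3, and C8 carries the isopropyl group. In partner B, C1 carries the pyridine ring and C9 is the terminal carbon of the triple bond. C8-C1 forms and O3-C9 forms, and these two new bonds close a ring of five atoms: C8, S6, O3, C9 and C1. C8-S6 drops to a single bond. C1-C9 is a triple bond on the left of the drawing and the ring double bond on the right.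

What might one infer about the two new bonds from this drawing? The forecaster reasoned that O3 should be the better nucleophile of the two ends of the dipole. It also expected C9 to be the more electrophilic end of the alkyne. It thought the pyridine ring at C1 could take up charge as C9 came under attack. The forecaster concluded that O3-C9 should be the shorter forming bond. It expected C8-C1 to stay long, with the isopropyl group on C8 pushing against the pyridine ring on C1.

What about the height of the barrier? The forecaster reasoned that the partners would give up entropy and that the linear alkyne would have to bend out of line. The isopropyl group and the pyridine ring should add to that cost. It thought the sulfine a fairly reactive dipole, which should pull the other way.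

And the look of the transition state? The forecaster pictured one forming bond advanced, the other still long and the alkyne only partly bent. The transition state should then sit in the middle of the path.

How high is the climb in the calculation? Unless something else is named, an energy here is a free energy (low modes after Grimme, 1 atm) at ωB97M-V/def2-TZVP on geometries from B3LYP-D3(BJ)/def2-SVP in the gas phase, and a barrier is counted from the complex of the two partners. As an opening figure the calculation offers a barrier in electronic energy above the separated molecules at B3LYP-D3(BJ)/def2-SVP in the gas phase that comes to 9.7 kcal/mol. The free-energy profile then has a barrier in free energy (low modes after Grimme, 1 atm) above the complex of the two partners at ωB97M-V/def2-TZVP//B3LYP-D3(BJ)/def2-SVP in the gas phase that comes to 28.2 kcal/mol. The blind forecast of 24.0 kcal/mol for the barrier in free energy (low modes after Grimme, 1 atm) above the complex of the two partners at ωB97M-V/def2-TZVP//B3LYP-D3(BJ)/def2-SVP in the gas phase was 4.2 kcal/mol too low.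

What do the two molecules pay to reach that point? Reshaping partner A takes 11.7 kcal/mol of electronic energy to distort partner A into its transition-state shape at B3LYP-D3(BJ)/def2-SVP in the gas phase. Partner B takes 9.8 kcal/mol of electronic energy to distort partner B into its transition-state shape at B3LYP-D3(BJ)/def2-SVP in the gas phase. The encounter itself brings an electronic interaction energy of -11.9 kcal/mol between the two distorted partners at the transition state at B3LYP-D3(BJ)/def2-SVP in the gas phase.

Where does the path lead from there? The path has a single stage. The step as a whole comes with a -41.4 kcal/mol reaction energy in free energy (low modes after Grimme, 1 atm) between the minima at the two ends of the path at ωB97M-V/def2-TZVP//B3LYP-D3(BJ)/def2-SVP in the gas phase.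

How long are the forming bonds at the saddle point? The optimised structure has C8-C1 measuring 2.38 Å at the transition state. The forecast of 2.45 Å for C8-C1 was 0.07 Å too long, which counts as a hit. The second new bond appears in the same structure with O3-C9 measuring 1.95 Å. The forecast of 2.05 Å for O3-C9 was 0.10 Å too long, which counts as a hit. The closed ring shows C8-C1 measuring 1.52 Å at the product end of the path and O3-C9 measuring 1.35 Å.

Does charge pass between the two molecules on the way up? Bond orders are Wiberg bond orders in the IAO basis and charges are IAO charges, at B3LYP-D3(BJ)/def2-SVP. Partner A has given up 0.04 e of charge at the transition state, and partner B has taken up 0.04 e of charge at the transition state.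

Where on the path does the transition state stand? The two forming bonds show a bond order of 0.27 for C8-C1 at the transition state and a bond order of 0.40 for O3-C9. The three remaining ring bonds show a bond order of 1.38 for C8-S6, a bond order of 2.40 for C1-C9 and a bond order of 1.10 for S6-O3. C8-C1 has made 27% of its change in bond order, and O3-C9 has made 35% of its change in bond order. On average the two forming bonds stand at 31% of their change in bond order. The calculation adds a synchronicity of 0.86 at the transition state. The blind forecast that the transition state would be central does not hold: the transition state is early.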